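The trifluoromethyl member: `O=C1CC[N+:5](=[CH2:4])[N-:8]1.C[C:3]#[C:2]C(F)(F)F>>C[C:3]1=[C:2](C(F)(F)F)[CH2:4][N:5]2CCC(=O)[N:8]21`. The ethyl member: `O=C1CC[N+:5](=[CH2:4])[N-:8]1.CC[C:2]#[C:3]C>>CC[C:2]1=[C:3](C)[N:8]2C(=O)CC[N:5]2[CH2:4]1`. The two reactions shown share their class: either one, taken from left to right as drawn, is a 1,3-dipolar cycloaddition of an azomethine imine to an alkyne.

Both reactions have the same molecule on the left-hand side, the azomethine imine: a five-membered ring holding a carbonyl group and two neighbouring nitrogens, with a methylene end on one of those nitrogens. C4 is that methylene carbon, double-bonded to N5, which carries the plus charge; N8, bonded to the carbonyl carbon, carries the minus charge. Its partner in both reactions is an alkyne whose triple bond runs between C2 and C3, with a methyl group on C3. The right-hand side of each reaction holds one neutral product, built from two five-membered rings that share their nitrogen-nitrogen bond. On that side C4-C2 is a new bond and N8-C3 is a new bond. C4-N5 drops to a single bond, and the triple bond C2-C3 drops to a double bond. The charges on N5 and N8 are gone, and no bond breaks outright. One group is changed: the trifluoromethyl member has a trifluoromethyl group where the ethyl member has an ethyl group. On the left-hand side that group sits directly on C2, an alkyne carbon whose bonds change; on the right-hand side it sits on C2 still, now a ring carbon double-bonded to C3 and singly bonded to C4.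

Either member's reaction energy is a difference between the separate, relaxed molecules of the two sides: right-hand side less left-hand side; in the solvent model no structure is relaxed again: reactants and products stand as optimised in the gas phase; two reaction energies within 1.0 kcal/mol of each other are too close to call; otherwise the more negative one is named as the lower; neither the kind of energy nor the level changes: each number is an electronic reaction energy at B3LYP-D3(BJ)/def2-SVP. In the gas phase the trifluoromethyl member shows a reaction energy of -66.1 kcal/mol, the ethyl member one of -59.8 kcal/mol, so that the trifluoromethyl member lies 6.3 kcal/mol lower. Taken in a conductor-like polarizable continuum model of toluene, the reaction energy is -61.4 kcal/mol in the trifluoromethyl member's case and -55.2 kcal/mol in the ethyl member's: the trifluoromethyl member is lower in reaction energy by 6.2 kcal/mol. The difference, the ethyl member's reaction energy less the trifluoromethyl member's, is what a formal exchange would cost or give: the ethyl member's reaction forwards together with the trifluoromethyl member's backwards. As the medium changes, the trifluoromethyl member's reaction energy shifts by +4.7 kcal/mol, the ethyl member's by +4.6 kcal/mol; the difference between the two changes by 0.1 kcal/mol, from +6.3 kcal/mol to +6.2 kcal/mol. From 257 reactions of this class 263 pairs were formed and counted: this change of medium shifts a reaction energy by 3.1 kcal/mol and the difference within a pair by 0.3 kcal/mol, median sizes; in eight pairs out of ten the difference changes by at most 0.7 kcal/mol; for the 197 pairs that can be ranked in the gas phase, the ranking in the conductor-like model of toluene is the same in 191, reversed in none and too close to call in 6; the pairs counted for the class include this pair. On a further pair from this class, the difference in the gas phase serves as the estimate in the conductor-like model of toluene, to within 0.7 kcal/mol eight times out of ten; the ranking is kept in 191 of 197 ranked pairs; for a single reaction energy the median shift is 3.1 kcal/mol: at least twice a difference's 0.3 kcal/mol; the 0.7 kcal/mol reflects how the differences scatter, not how accurate the continuum model is. This pair's own difference changes by 0.1 kcal/mol between the two settings, within the rule's 0.7 kcal/mol; in the gas phase as in the conductor-like model of toluene, the lower reaction energy belongs to the trifluoromethyl member.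

How often such an estimate holds was counted on some computed cases of the class; for further cases it may hold less often.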